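In `O=C1CC[N+:4](=[CH2:3])[N-:2]1` the methylene carbon C3 is doubly bonded to N4, which carries the formal positive charge. N4 is joined to N2, which carries the formal negative charge and stands next to the ring carbonyl group. In `C[C:6](CC(F)(F)F)=[O:8]` the carbonyl carbon C6 bears a methyl group and a methylene group that leads on to the trifluoromethyl group. The product is `C[C@@:6]1(CC(F)(F)F)[N:2]2C(=O)CC[N:4]2[CH2:3][O:8]1`. As drawn, from left to right, this step is a 1,3-dipolar cycloaddition of an azomethine imine to a carbonyl group. Between the two sides, C3-O8 forms and N2-C6 forms. C3-N4 drops to a single bond, and O8-C6 drops to a single bond.

How high is the saddle point on the way to that product? Any figure for its height depends on two things: the kind of energy quoted and the point from which the count begins. What does each choice give for this one saddle point?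

Unless something else is named, an energy here is an electronic energy at ωB97M-V/def2-TZVP on geometries from B3LYP-D3(BJ)/def2-SVP in the gas phase and a barrier is counted from the separated molecules. On that convention the calculation gives a barrier that comes to 3.5 kcal/mol in electronic energy above the separated molecules at ωB97M-V/def2-TZVP//B3LYP-D3(BJ)/def2-SVP in the gas phase.

The kinds of energy can now be taken in turn. Zero-point energy comes first, with a barrier that comes to 5.9 kcal/mol in electronic energy with zero-point energy above the separated molecules at ωB97M-V/def2-TZVP//B3LYP-D3(BJ)/def2-SVP in the gas phase. Enthalpy is next, and the step shows a barrier that comes to 4.9 kcal/mol in enthalpy above the separated molecules at ωB97M-V/def2-TZVP//B3LYP-D3(BJ)/def2-SVP in the gas phase. For free energy the computed figure is a barrier that comes to 21.2 kcal/mol in free energy (harmonic, 1 atm) above the separated molecules at ωB97M-V/def2-TZVP//B3LYP-D3(BJ)/def2-SVP in the gas phase.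

The treatment of low modes after Grimme places the entropy of each vibration between that of a harmonic oscillator and that of a free rotor, closer to the rotor the softer the vibration, and it leaves zero-point energy and enthalpy harmonic. With this treatment the step has a barrier that comes to 20.9 kcal/mol in free energy (low modes after Grimme, 1 atm) above the separated molecules at ωB97M-V/def2-TZVP//B3LYP-D3(BJ)/def2-SVP in the gas phase. The standard state remains to be changed. The harmonic treatment then yields a barrier that comes to 19.3 kcal/mol in free energy (harmonic, 1 M) above the separated molecules at ωB97M-V/def2-TZVP//B3LYP-D3(BJ)/def2-SVP in the gas phase, and the treatment after Grimme yields a barrier that comes to 19.0 kcal/mol in free energy (low modes after Grimme, 1 M) above the separated molecules at ωB97M-V/def2-TZVP//B3LYP-D3(BJ)/def2-SVP in the gas phase.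

From where else can the count begin? The two partners also form a complex, a minimum that serves as a starting point of its own. Counted from there, the calculation has a barrier that comes to 17.6 kcal/mol in electronic energy above the complex of the two partners at ωB97M-V/def2-TZVP//B3LYP-D3(BJ)/def2-SVP in the gas phase. The same saddle point also shows a barrier that comes to 21.8 kcal/mol in free energy (harmonic, 1 M) above the complex of the two partners at ωB97M-V/def2-TZVP//B3LYP-D3(BJ)/def2-SVP in the gas phase.

Where does the step lead? The path ends with a reaction energy that comes to -11.5 kcal/mol in electronic energy between the minima at the two ends of the path at ωB97M-V/def2-TZVP//B3LYP-D3(BJ)/def2-SVP in the gas phase. It also carries a reaction energy that comes to -6.7 kcal/mol in electronic energy between the minima at the two ends of the path at B3LYP-D3(BJ)/def2-SVP in the gas phase.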